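`N#Cc1ccc([C@@H:10]2[CH2:2][C@H:3]3[CH:5]=[CH:7][C@@H:1]2[CH:8]=[CH:6]3)cc1>>N#Cc1ccc([CH:10]=[CH2:2])cc1.[cH:3]1[cH:5][cH:7][cH:1][cH:8][cH:6]1`

`O=C(C(F)(F)F)[C@@H:10]1[CH2:2][C@@H:3]2[CH:5]=[CH:7][C@H:1]1[CH:8]=[CH:6]2>>O=C(C(F)(F)F)[CH:10]=[CH2:2].[cH:3]1[cH:5][cH:7][cH:1][cH:8][cH:6]1`

One class holds both reactions shown: taken from left to right as drawn, either one is a retro-Diels-Alder loss of an alkene from a bicyclooctadiene to an arene.

One change separates the two structures: the group on C10 is a 4-cyanophenyl ring in the 4-cyanophenyl member and a trifluoroacetyl group in the trifluoroacetyl member. Left-hand side, in both: one bicyclic molecule. C1 and C3 are its bridgeheads, joined by three bridges: C10-C2, C5-C7 and C8-C6. C5-C7 and C8-C6 are drawn as double bonds, C10-C2 as a single bond. Right-hand side, in both: two separate molecules, an alkene made of C10 and C2, and a benzene ring made of C3, C5, C7, C1, C8 and C6.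

Two bonds break, C3-C2 and C1-C10, and no bond forms between atoms that were unbonded on the left. C10-C2 rises to a double bond. C3-C5, C3-C6, C7-C1 and C1-C8 gain double-bond character as bonds of the benzene ring, and C5-C7 and C8-C6 are now bonds of that ring too.

The changed group sits directly on an atom whose bonds change. On the left, C10 is one end of the C1-C10 bond that breaks; on the right, it is one end of the C10-C2 double bond. In the 4-cyanophenyl member, a phenyl ring carbon is attached to C10, and the cyano group stands across that ring on the opposite carbon. In the trifluoroacetyl member, the carbonyl carbon is attached to C10 and also bears the trifluoromethyl group.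

The reaction energies compared are electronic ones, for the gas phase; one definition serves both members: right-hand side less left-hand side, taken between the separate, relaxed molecules of the two sides; which member has the lower, that is the more negative, reaction energy is said only for differences above 1.0 kcal/mol; reactants and products keep the structures optimised at B3LYP-D3(BJ)/def2-SVP, at whichever level their energy is computed.

Taken at B3LYP/def2-SVP, the reaction energy is -18.5 kcal/mol in the 4-cyanophenyl member's case and -14.7 kcal/mol in the trifluoroacetyl member's; the difference comes to 3.8 kcal/mol, and the lower value belongs to the 4-cyanophenyl member.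

At B3LYP-D3(BJ)/def2-SVP the reaction energy of the 4-cyanophenyl member is -8.4 kcal/mol and that of the trifluoroacetyl member -5.1 kcal/mol; the difference comes to 3.3 kcal/mol, and the lower value belongs to the 4-cyanophenyl member.

The difference, the trifluoroacetyl member's reaction energy less the 4-cyanophenyl member's, is itself a reaction energy: that of a formal exchange, the trifluoroacetyl member's reaction run forwards and the 4-cyanophenyl member's run backwards.

As the level changes, the 4-cyanophenyl member's reaction energy shifts by +10.1 kcal/mol, the trifluoroacetyl member's by +9.6 kcal/mol; that takes the difference from +3.8 kcal/mol to +3.3 kcal/mol: a change of 0.5 kcal/mol.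

For this class the count runs over 130 pairs, which draw on 110 reactions: the median sizes are 8.3 kcal/mol for the shift of a reaction energy and 0.2 kcal/mol for the change of a difference; in eight pairs out of ten the change stays at 1.0 kcal/mol or less; for the 65 pairs that can be ranked at B3LYP/def2-SVP, the ranking at B3LYP-D3(BJ)/def2-SVP is the same in 61, reversed in none and too close to call in 4; this pair is one of the pairs counted for the class.

On a further pair from this class, take the difference at B3LYP-D3(BJ)/def2-SVP to be its value at B3LYP/def2-SVP: within 1.0 kcal/mol of that value eight times out of ten; the ranking is kept in 61 of 65 ranked pairs; a difference changes by 0.2 kcal/mol in the median, a reaction energy on its own shifts by 8.3 kcal/mol: at least twice as much; whether either level is right in itself, these counts do not say.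

In this pair the difference changes by 0.5 kcal/mol, within the rule's 1.0 kcal/mol; at B3LYP/def2-SVP as at B3LYP-D3(BJ)/def2-SVP, the lower reaction energy belongs to the 4-cyanophenyl member.

How often such an estimate holds was counted on some computed cases of the class; for further cases it may hold less often.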